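A forecaster working blind had the drawn structures, the bonds that change, the level and the medium in view, and no number of the calculation. The step as drawn is `O=[CH:8][NH:7][C:1](=O)[NH2:9]>>[H][H].O=[C:1]=[NH:9].O=[C:8]=[NH:7]`. In the reactant the formyl carbon C8 carries H8 and is joined to N7. N7 is joined in turn to the carbonyl carbon C1, and C1 bears the amino nitrogen N9, which carries H9. C8-H8, N9-H9 and C1-N7 break and H9-H8 forms, so one molecule comes apart into dihydrogen and two fragments. In each fragment a carbon is doubly bonded to both oxygen and nitrogen: N7-C8 rises to a double bond, and so does N9-C1. The atoms H8, C8, N7, C1, N9 and H9 form a ring of six at the transition state.

The forecaster reasoned that a carbon-hydrogen bond, a nitrogen-hydrogen bond and an amide bond all had to be paid for. It expected the loss of dihydrogen through a cyclic arrangement to be costly, because two hydrogens would have to migrate over a long distance. The growing hydrogen-hydrogen bond should repay that cost only in part. The forecaster argued that the six-membered ring and the relief of the amide into two cumulated units should ease the price somewhat. It also expected a strongly endothermic step, since several fragments would emerge from one closed-shell molecule. The transition state should therefore resemble the products and stand late on the path. H9-H8 should then already lie close to the length of the free molecule, and C1-N7 should be stretched towards rupture.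

What follows is electronic energy at ωB97M-V/def2-TZVP on geometries from B3LYP-D3(BJ)/def2-SVP in the gas phase wherever nothing else is named, with each barrier counted from the minimum at the reactant end of the path. For this fragmentation the calculation gives an 84.2 kcal/mol barrier in electronic energy above the minimum at the reactant end of the path at ωB97M-V/def2-TZVP//B3LYP-D3(BJ)/def2-SVP in the gas phase. The blind forecast of 70.0 kcal/mol for the barrier in electronic energy above the minimum at the reactant end of the path at ωB97M-V/def2-TZVP//B3LYP-D3(BJ)/def2-SVP in the gas phase came out 14.2 kcal/mol too low. The whole step carries a reaction energy in electronic energy between the minima at the two ends of the path at ωB97M-V/def2-TZVP//B3LYP-D3(BJ)/def2-SVP in the gas phase that comes to 38.5 kcal/mol.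

Now the geometry of the saddle point. The two departing hydrogens meet with H9-H8 at 0.89 Å at the transition state, set beside H9-H8 at 0.76 Å at the product end of the path. The blind forecast of 1.02 Å for H9-H8 at the transition state came out 0.13 Å too long. For the link joining the two halves of the molecule, the optimised structures have C1-N7 at 1.41 Å at the reactant end of the path and C1-N7 at 1.98 Å at the transition state. The forecast of 2.05 Å for C1-N7 came out 0.07 Å too long, which counts as a hit. The hydrogen on the formyl carbon starts from C8-H8 at 1.12 Å at the reactant end of the path and reaches C8-H8 at 1.65 Å at the transition state. The hydrogen on the amino nitrogen starts from N9-H9 at 1.01 Å at the reactant end of the path and reaches N9-H9 at 1.49 Å at the transition state.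

How far have the electrons moved at that point? By bond order is meant the Wiberg bond order in the IAO basis, by charge the IAO charge, at B3LYP-D3(BJ)/def2-SVP. The new link between the hydrogens has a bond order of 0.58 for H9-H8 at the transition state, and the two bonds giving up hydrogen have a bond order of 0.25 for C8-H8 and a bond order of 0.28 for N9-H9. The bond order of C1-N7 at the transition state, 0.33, is larger than that of C8-H8, 0.25. The two carbon-nitrogen bonds of the emerging fragments stand at a bond order of 1.65 for N7-C8 at the transition state and a bond order of 1.66 for N9-C1. On the formyl side the ring holds H8 with a charge of 0.09 e at the reactant end of the path and H8 with a charge of -0.09 e at the transition state. On the amino side stand H9 with a charge of 0.27 e at the reactant end of the path and H9 with a charge of 0.15 e at the transition state. C8-H8, C1-N7 and N9-H9 are about equally far along at the transition state. Along the path C8-H8 and N9-H9 change together. Along the path the bonds change in one stage, with a synchronicity of 0.96 at the transition state. On average the four forming and breaking bonds stand at 67% of their change in bond order at the transition state. The blind forecast that the transition state would be late holds: the saddle point is late.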